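`CCC(=O)[N-:3][N+:8](C)=[CH2:2].C[C:6]#[C:4]CO>>CCC(=O)[N:3]1[N:8](C)[CH2:2][C:6](C)=[C:4]1CO`

`CCC(=O)[N-:3][N+:8](C)=[CH2:2].C[C:6]#[C:4]C(F)(F)F>>CCC(=O)[N:3]1[N:8](C)[CH2:2][C:6](C)=[C:4]1C(F)(F)F`

The two reactions drawn here belong to one class: read from left to right, each is a 1,3-dipolar cycloaddition of an azomethine imine to an alkyne.

The single change between the two structures is the group on C4 of the alkyne: a hydroxymethyl group in the hydroxymethyl member, a trifluoromethyl group in the trifluoromethyl member. All else is common to both. The alkyne has a triple bond between C4 and C6, and C6 carries a methyl group. The azomethine imine is a three-atom chain of C2, N8 and N3. C2 is a methylene end doubly bonded to N8; N8 carries a methyl group and the positive formal charge; N3 carries the negative formal charge and a propanoyl group, attached through its carbonyl carbon. In both reactions two new bonds form: C2-C6 joins the methylene end to the methyl-bearing alkyne carbon, and N3-C4 joins the acylated nitrogen to the other alkyne carbon. C2-N8 drops to a single bond, and C6-C4 is reduced from a triple to a double bond. No bond breaks. The varied group sits directly on C4, an atom that receives one of the new bonds, N3-C4. Each product is a neutral five-membered ring of N3, N8, C2, C6 and C4, with the two nitrogens adjacent. In it N3 keeps the propanoyl group, N8 its methyl group, C2 two hydrogens, C6 its methyl group and C4 the varied group, with C6-C4 as the ring's double bond.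

All barriers here come from one level, B3LYP-D3(BJ)/def2-SVP, in the gas phase; which barrier is the lower is said only for gaps over 1.0 kcal/mol; both kinds of energy rest on the geometries computed at B3LYP-D3(BJ)/def2-SVP, and the harmonic frequencies are computed there too; a barrier means, for both members, the height above the separated molecules; a free energy here means 298.15 K and an ideal gas at 1 atm for every molecule; two freely moving molecules have become one body at the saddle point, which trades translation and rotation for vibration, and the free energy counts this trade where the electronic energy does not. In electronic energy one finds a barrier of 5.4 kcal/mol for the hydroxymethyl member and of 7.0 kcal/mol for the trifluoromethyl member; between the two lies a gap of 1.6 kcal/mol, the hydroxymethyl member being the lower. The hydroxymethyl member comes to a barrier of 22.2 kcal/mol in free energy, the trifluoromethyl member to one of 21.5 kcal/mol: the two lie 0.7 kcal/mol apart, too close to call. The hydroxymethyl member's barrier moves by +16.8 kcal/mol from electronic energy to free energy, the trifluoromethyl member's by +14.5 kcal/mol: the gap (the trifluoromethyl member's barrier less the hydroxymethyl member's) goes from +1.6 kcal/mol to -0.7 kcal/mol and so moves by 2.3 kcal/mol. For the 150 pairs counted in this class, which 171 reactions make up, the median size of a barrier's move is 13.8 kcal/mol, that of a gap's move 0.6 kcal/mol; 1.0 kcal/mol or less is the move of eight gaps in ten; of the 104 pairs with a called gap in electronic energy the order is the same in free energy for 91, the other way round for none and too close to call for 13; the class's count takes in this pair too. If a further pair of this class is in question, the gap in electronic energy carries over to free energy as it is, within 1.0 kcal/mol in eight cases of ten; a single barrier is another matter: its median move, 13.8 kcal/mol, is at least twice the gap's, 0.6 kcal/mol; the 1.0 kcal/mol comes from the spread of the gaps' moves and says nothing of the error of the harmonic treatment. Here the gap moves by 2.3 kcal/mol, which is beyond the allowance of 1.0 kcal/mol; the order of the two is called in electronic energy and too close to call in free energy.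

How often such an estimate holds was counted on some computed cases of the class; for further cases it may hold less often.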